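`C1CC12[CH:5]=[CH:7][CH:9]=[CH:4]2.Clc1ccccc1[CH:6]=[O:1]`

Start with what sits around the reacting atoms. The carbonyl carbon C6 of the aldehyde carries a benzene ring with a chlorine on the ortho position, and O1 is the carbonyl oxygen. In the other molecule, C4 and C5 are the two ends of the diene in a five-membered ring, and both are attached to a spiro carbon that also belongs to a cyclopropane ring. The step as drawn is `C1CC12[CH:5]=[CH:7][CH:9]=[CH:4]2.Clc1ccccc1[CH:6]=[O:1]>>Clc1ccccc1[C@@H:6]1[C@@H:5]2C3(CC3)[C@@H:4]([CH:9]=[CH:7]2)[O:1]1`. The step drawn here, read from left to right, is a hetero-Diels-Alder reaction of a diene with a heterodienophile. Reading the drawing, C5-C6 forms and C4-O1 forms, C6-O1 drops to a single bond, C5-C7 drops to a single bond, C9-C4 drops to a single bond, and C7-C9 rises to a double bond.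

From these structures one would expect the aldehyde to be a poor partner. The forecaster reasoned that its strong polarised carbon-oxygen pi bond would give little back for the pi bonds lost. It expected the aryl ring to lose its conjugation with the carbonyl group at a cost in energy. The forecaster thought the ortho chlorine would help a little. The forecaster judged that the barrier would rest on the reluctance of the aldehyde. The forecaster expected the product to lie below the starting molecules, with two pi bonds traded for two sigma bonds in a bicyclic frame. The forecaster argued that the lost aryl conjugation would trim that gain.

Now for the height of the climb. Unless something else is named, barriers are counted from the separated molecules and given in electronic energy, in the gas phase, at ωB97M-V/def2-TZVP//B3LYP-D3(BJ)/def2-SVP. The path computed for this step runs through the exo saddle point, though the endo one is lower in energy. The calculation arrives at a barrier of 20.9 kcal/mol above the separated molecules, in electronic energy at ωB97M-V/def2-TZVP//B3LYP-D3(BJ)/def2-SVP in the gas phase. The blind forecast of 27.0 kcal/mol for the barrier in electronic energy above the separated molecules at ωB97M-V/def2-TZVP//B3LYP-D3(BJ)/def2-SVP in the gas phase came out 6.1 kcal/mol too high.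

That same saddle point carries other numbers, depending on the kind of energy quoted. With the vibrations' ground level included, the figure becomes a barrier of 22.4 kcal/mol above the separated molecules, in electronic energy with zero-point energy at ωB97M-V/def2-TZVP//B3LYP-D3(BJ)/def2-SVP in the gas phase. Enthalpy brings a barrier of 21.7 kcal/mol above the separated molecules, in enthalpy at ωB97M-V/def2-TZVP//B3LYP-D3(BJ)/def2-SVP in the gas phase. The step to free energy brings a barrier of 35.9 kcal/mol above the separated molecules, in free energy (harmonic, 1 atm) at ωB97M-V/def2-TZVP//B3LYP-D3(BJ)/def2-SVP in the gas phase. The treatment of low modes after Grimme gives each vibration an entropy between that of a harmonic oscillator and that of a free rotor, the softer the vibration the closer to the rotor, and it leaves zero-point energy and enthalpy harmonic. Treated that way, the saddle point stands at a barrier of 36.6 kcal/mol above the separated molecules, in free energy (low modes after Grimme, 1 atm) at ωB97M-V/def2-TZVP//B3LYP-D3(BJ)/def2-SVP in the gas phase. A change of standard state gives a barrier of 34.0 kcal/mol above the separated molecules, in free energy (harmonic, 1 M) at ωB97M-V/def2-TZVP//B3LYP-D3(BJ)/def2-SVP in the gas phase. The same change with the low-mode treatment gives a barrier of 34.7 kcal/mol above the separated molecules, in free energy (low modes after Grimme, 1 M) at ωB97M-V/def2-TZVP//B3LYP-D3(BJ)/def2-SVP in the gas phase.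

Next comes the level of theory on unchanged geometries. The barrier in electronic energy above the separated molecules in the gas phase, always with the saddle point and the minima on both sides as optimised at B3LYP-D3(BJ)/def2-SVP, comes to 18.1 kcal/mol at B3LYP-D3(BJ)/def2-SVP, 20.7 kcal/mol at M06-2X/6-311+G(d,p), 18.0 kcal/mol at PBE0-D3(BJ)/def2-TZVP and 20.9 kcal/mol at ωB97M-V/def2-TZVP. Set against the geometry's own level, from B3LYP-D3(BJ)/def2-SVP to M06-2X/6-311+G(d,p)//B3LYP-D3(BJ)/def2-SVP the barrier, counted from the separated molecules, rises by 2.6 kcal/mol; both barriers are in electronic energy in the gas phase. Beside that, from B3LYP-D3(BJ)/def2-SVP to PBE0-D3(BJ)/def2-TZVP//B3LYP-D3(BJ)/def2-SVP the barrier, counted from the separated molecules, moves by 0.1 kcal/mol: the two values count as about the same; both barriers are in electronic energy in the gas phase.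

Solvent comes last. The barrier, counted from the separated molecules, moves by 1.0 kcal/mol on the way from the gas phase into a conductor-like polarizable continuum model of acetonitrile, at B3LYP-D3(BJ)/def2-SVP, in electronic energy: the two values count as about the same. Next to it, the barrier, counted from the separated molecules, rises by 2.0 kcal/mol on the way from the gas phase into the SMD (solvation model based on density) continuum model of acetonitrile, at B3LYP-D3(BJ)/def2-SVP, in electronic energy. For the other solvent, the barrier, counted from the separated molecules, moves by 0.6 kcal/mol on the way from the gas phase into a conductor-like polarizable continuum model of toluene, at B3LYP-D3(BJ)/def2-SVP, in electronic energy: the two values count as about the same. Alongside that, the barrier, counted from the separated molecules, rises by 2.0 kcal/mol on the way from the gas phase into the SMD (solvation model based on density) continuum model of toluene, at B3LYP-D3(BJ)/def2-SVP, in electronic energy.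

Then there is where the step leads. The step closes with a -8.5 kcal/mol reaction energy between the separate, relaxed molecules of the two sides, in electronic energy at ωB97M-V/def2-TZVP//B3LYP-D3(BJ)/def2-SVP in the gas phase. The blind forecast of -12.0 kcal/mol for the reaction energy in electronic energy between the separate, relaxed molecules of the two sides at ωB97M-V/def2-TZVP//B3LYP-D3(BJ)/def2-SVP in the gas phase came out 3.5 kcal/mol too low. The path has a -1.6 kcal/mol reaction energy between the minima at the two ends of the path, in electronic energy at ωB97M-V/def2-TZVP//B3LYP-D3(BJ)/def2-SVP in the gas phase. The geometry's level gives a 4.4 kcal/mol reaction energy between the minima at the two ends of the path, in electronic energy at B3LYP-D3(BJ)/def2-SVP in the gas phase.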